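`COC[C@]1(C(=O)OC)C[C@:4]2(C)[N:3]=[N:7][C@H:5]1[N:2]=[N:6]2>>COC[C@]1(C(=O)OC)C[C:4](C)=[N:3][N:7]=[CH:5]1.[N:2]#[N:6]`

`CC[C@@]1(C(=O)OC)C[C@@:4]2(C)[N:3]=[N:7][C@@H:5]1[N:2]=[N:6]2>>CC[C@@]1(C(=O)OC)C[C:4](C)=[N:3][N:7]=[CH:5]1.[N:2]#[N:6]`

The two reactions drawn here belong to one class: read from left to right, each is a retro-Diels-Alder loss of dinitrogen from the bridged adduct of an azine and an alkene or allene.

Both the methoxymethyl member and the ethyl member start from the same bicyclic core. Two bridgehead carbons, C4 and C5, are joined by three bridges of two atoms each. One bridge is the nitrogen pair N3 and N7, with N3 on C4 and N7 on C5. A second is the nitrogen pair N2 and N6, with N6 on C4 and N2 on C5. Each pair is drawn with a double bond. The third bridge is carbon: a methylene on C4 and a quaternary carbon on C5. C4 also carries a methyl group, and C5 a hydrogen.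

In each reaction, C4-N6 and N2-C5 break, and N6-N2 rises to a triple bond, which releases dinitrogen. C4-N3 and C5-N7 each rise to a double bond, and N7-N3 drops to a single bond.

The quaternary carbon carries a methyl ester group in both members, and its remaining substituent is the one change: a methoxymethyl group in the methoxymethyl member, an ethyl group in the ethyl member. Each group is attached through a methylene carbon, which bears a methoxy group in the first case and a methyl group in the second. The changed group therefore stands on a carbon next to C5, an atom at which a bond breaks, and the methylene bridge separates that carbon from C4.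

Besides dinitrogen, each reaction gives one organic product, a six-membered ring. Its ring atoms run C5, N7, N3, C4, the methylene and the quaternary carbon.

A barrier means, for both members, the height above the reactant at its lowest located minimum; the numbers compared are electronic energies in the gas phase; no lower barrier is named where the two lie within 1.0 kcal/mol; both levels use one set of geometries, optimised at B3LYP-D3(BJ)/def2-SVP.

The methoxymethyl member's barrier stands at 10.1 kcal/mol and the ethyl member's at 9.4 kcal/mol at B3LYP-D3(BJ)/def2-SVP; with 0.7 kcal/mol between the two, the barriers are too close to call.

At ωB97M-V/def2-TZVP, the methoxymethyl member has a barrier of 13.5 kcal/mol and the ethyl member one of 12.2 kcal/mol; the ethyl member's is the lower by 1.3 kcal/mol.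

Set against B3LYP-D3(BJ)/def2-SVP, ωB97M-V/def2-TZVP moves the methoxymethyl member's barrier by +3.4 kcal/mol and the ethyl member's by +2.8 kcal/mol; the ethyl member's barrier less the methoxymethyl member's makes a gap of -0.7 kcal/mol before the change and of -1.3 kcal/mol after, a move of 0.6 kcal/mol.

Taking the counted pairs of the class together, 416 pairs of 385 reactions, the same change of level moves a barrier by 3.4 kcal/mol in the median and a pair's gap by 0.2 kcal/mol, sizes without sign; eight of ten gaps move by 0.4 kcal/mol or less; the order that is called at B3LYP-D3(BJ)/def2-SVP, in 71 pairs, stands at ωB97M-V/def2-TZVP in 56, is turned round in none and is too close to call in 15; this pair is among those counted.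

With a further pair of the class in view, carry the gap over from B3LYP-D3(BJ)/def2-SVP to ωB97M-V/def2-TZVP unchanged and allow 0.4 kcal/mol, which covers eight cases of ten; a barrier by itself moves by 3.4 kcal/mol in the median, at least twice as far as a gap (0.2 kcal/mol); these numbers are on the change of level alone, not on how true either level is.

This pair's gap moves by 0.6 kcal/mol, beyond the allowance of 0.4 kcal/mol; at B3LYP-D3(BJ)/def2-SVP the two are too close to call; at ωB97M-V/def2-TZVP the ethyl member has the lower barrier.

How often such an estimate holds was counted on some computed cases of the class; for further cases it may hold less often.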